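Look at the reactant `CO[CH2:3][CH2:4][NH:5]C=O` and ask what sits around the reacting atoms. C3 is a methylene carbon that carries a methoxy oxygen on one side and C4 on the other. C4 is the next methylene carbon; it holds H4 and is bonded to N5. N5 bears one hydrogen and a formyl group. The products are `O=C[NH+:5]=[CH-:4]` and `CO[CH3:3]`.

Which bonds must change to get there? C3-C4 breaks, and that splits the chain into two fragments. C4-H4 breaks and C3-H4 forms, so the hydrogen crosses from one carbon to its neighbour. C3, C4 and H4 make up a ring of three atoms at the transition state. The methoxy fragment leaves as an ether with two methyl groups. The other fragment keeps C4 with one hydrogen only, drawn with a negative formal charge beside a positive N5.

What would you expect from these drawings alone? A forecaster who saw only the structures reasoned that a divalent carbon next to the amide nitrogen would be a costly fragment, so the barrier should lie above those of ordinary hydrogen shifts. It reasoned that a product of such energy should pull the transition state toward the product side, so it guessed a late one. The forecaster pictured two phases through one transition state: the carbon-carbon bond would stretch at the start with the hydrogen at rest, and H4 would then swing across. Within the transfer, the forecaster expected C4-H4 to weaken before C3-H4 had shortened appreciably.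

Now walk the path. Two conventions are needed. On energies, barriers are counted from the minimum at the reactant end of the path; unless something else is named they are given in electronic energy, in the gas phase, at B3LYP-D3(BJ)/def2-SVP. On bonding, charges are IAO charges and bond orders are Wiberg bond orders in the IAO basis.

Stop on the way up and look at the three sides of the triangle, where at 26% of the stretch of the path in which the bonds change the electronic energy at B3LYP-D3(BJ)/def2-SVP in the gas phase is 77.7 kcal/mol above the minimum at the reactant end of the path, with C3-H4 at 1.66 Å (bond order 0.09), C4-H4 at 1.13 Å (0.79), C3-C4 at 1.93 Å (0.72).

Where does the summit lie? The calculation finds that the transition state comes at 46% of the stretch of the path in which the bonds change. On its position, the blind forecast that the transition state would be late does not hold: judged by how far the bond changes have come, the transition state is central.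

How high is it? The calculation gives a barrier of 97.2 kcal/mol in electronic energy above the minimum at the reactant end of the path at B3LYP-D3(BJ)/def2-SVP in the gas phase. A second level on the same geometry gives a barrier of 97.0 kcal/mol in electronic energy above the minimum at the reactant end of the path at ωB97M-V/def2-TZVP//B3LYP-D3(BJ)/def2-SVP in the gas phase. As for the height, the blind forecast of 78.0 kcal/mol for the barrier in electronic energy above the minimum at the reactant end of the path at B3LYP-D3(BJ)/def2-SVP in the gas phase came out 19.2 kcal/mol too low.

Now go past the summit and look at the same three distances again, with your eye on where H4 stands between its two carbons. There, at 75% of the stretch of the path in which the bonds change the electronic energy at B3LYP-D3(BJ)/def2-SVP in the gas phase is 87.8 kcal/mol above the minimum at the reactant end of the path, with C3-H4 at 1.11 Å (bond order 0.79), C4-H4 at 1.62 Å (0.14), C3-C4 at 2.35 Å (0.13).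

Does the path fall into separate phases? On its shape, the blind forecast that the path would run in two stages does not hold: the path has a single stage.

And the two bonds to H4, how do they stand to one another along the way? The calculation places them by their midpoints: C4-H4 is half changed at 45% of the stretch of the path in which the bonds change, and C3-H4 is half changed at 47% of that stretch. On the sequence, the blind forecast that C4-H4 would change before C3-H4 along the path stays open: the calculation does not settle it.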